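`C[C:3]1(C)[CH:2]=[C:7](Oc2ccccc2)[CH:6]=[CH:9][S:1]1>>C[C:3](C)=[CH:2]/[C:7](Oc1ccccc1)=[CH:6]\[CH:9]=[S:1]`

`COC(OC)[C:7]1=[CH:2][C:3](C)(C)[S:1][CH:9]=[CH:6]1>>COC(OC)/[C:7]([CH:2]=[C:3](C)C)=[CH:6]/[CH:9]=[S:1]`

One class holds both reactions shown: taken from left to right as drawn, either one is a six-electron ring opening of a 2H-thiopyran, in which the bond from sulfur to the saturated ring carbon breaks, to an open-chain thiocarbonyl compound with a cis middle double bond.

Both reactions share one frame. Each left-hand side is a six-membered ring of one sulfur atom and five carbon atoms. Read around that ring, the labels run S1, C3, C2, C7, C6, C9 and back to S1, with two methyl groups on C3 and double bonds at C2-C7 and C6-C9. Each right-hand side is an open chain with S1 on C9 at one end and C3 with its two methyl groups at the other. The changes between the two sides are the same for both reactions. S1-C3 breaks, and the ring is gone. C2-C7 and C6-C9 each drop to a single bond. C3-C2, C7-C6 and S1-C9 each rise to a double bond, the last of these being the thiocarbonyl group at the end of the chain.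

The one group changed from member to member stands on C7. In the phenoxy member it is a phenoxy group, bonded to C7 through its oxygen atom; in the dimethoxymethyl member it is a dimethoxymethyl group, bonded to C7 through the carbon that carries both methoxy groups. On each side of each reaction the group stands on C7, itself an atom whose bonds change: the left-hand side has its double bond to C2 and its single bond to C6, the right-hand side its single bond to C2 and its double bond to C6.

Neither the kind of energy nor the level changes: each number is an electronic reaction energy at B3LYP-D3(BJ)/def2-SVP; lower means further towards the negative; at 1.0 kcal/mol or less apart, two reaction energies are too close to call; a reaction energy is, for both members, the difference between the reactant and the product, each at its lowest located minimum, left-hand side subtracted from right-hand side; reactants and products keep their gas-phase structures, and the solvent model is applied to these in a single-point calculation.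

The phenoxy member's reaction energy in the gas phase amounts to 10.6 kcal/mol, the dimethoxymethyl member's to 14.9 kcal/mol; the two differ by 4.3 kcal/mol, with the phenoxy member the lower.

The reaction energies in a conductor-like polarizable continuum model of toluene are 9.1 kcal/mol (the phenoxy member) and 13.7 kcal/mol (the dimethoxymethyl member); the difference comes to 4.6 kcal/mol, and the lower value belongs to the phenoxy member.

The difference, the dimethoxymethyl member's reaction energy less the phenoxy member's, is itself a reaction energy: that of a formal exchange, the dimethoxymethyl member's reaction run forwards and the phenoxy member's run backwards.

On going from the gas phase to the conductor-like model of toluene the reaction energy of the phenoxy member shifts by -1.5 kcal/mol, the one of the dimethoxymethyl member by -1.2 kcal/mol: the difference goes from +4.3 kcal/mol to +4.6 kcal/mol, a change of 0.3 kcal/mol.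

The count for this class covers 222 pairs built from 205 reactions: this change of medium shifts a reaction energy by 0.7 kcal/mol and the difference within a pair by 0.3 kcal/mol, median sizes; in eight pairs out of ten the difference changes by at most 0.6 kcal/mol; a lower member is named in the gas phase in 181 pairs; in the conductor-like model of toluene that member stays lower in 177, gives way in none, and the call is too close in 4; that count includes this pair.

Looking ahead to the next pair of this class, take the difference as it stands in the gas phase and use that value in the conductor-like model of toluene: eight pairs out of ten stay within 0.6 kcal/mol; of the 181 ranked pairs the ranking survives in 177; the 0.3 kcal/mol of a difference compares with 0.7 kcal/mol for a reaction energy on its own: at least double; the accuracy of the continuum model is not what these counts test.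

Carried over unchanged, this pair's difference would be off by 0.3 kcal/mol, within the 0.6 kcal/mol allowed; in the gas phase as in the conductor-like model of toluene, the lower reaction energy belongs to the phenoxy member.

How often such an estimate holds was counted on some computed cases of the class; for further cases it may hold less often.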